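`C/[C:6](=[N:2]\c1ccccc1F)[O:5][c:7]1ccccc1`

Take C7-N2 and C7-O5, the two bonds this step has to make and break, and read them off the drawing: `C/[C:6](=[N:2]\c1ccccc1F)[O:5][c:7]1ccccc1>>C[C:6]([N:2](c1ccccc1F)[c:7]1ccccc1)=[O:5]`. As drawn, from left to right, this step is a Chapman rearrangement. What do you have on the left? An aryl imidate. C6 carries a methyl group, a double bond to N2 and a single bond to O5. N2 bears a phenyl ring with a fluorine on the ortho carbon, and O5 is bonded to C7, a carbon of a second six-membered ring, a phenyl ring with no substituent. And on the right? An amide, with the same atoms as the imidate. C6 is its carbonyl carbon and O5 its oxygen, and N2 has three partners: C6, the fluorinated ring and the phenyl ring through C7. Which bond is new on the product side? C7-N2 forms. Which one is gone? C7-O5 breaks. C7 passes from O5 to N2, and you can see how close these two atoms stand in the drawing: O5 and N2 are both bonded to C6. What happens at C6 itself? O5-C6 rises to a double bond, and C6-N2 drops to a single bond. What sits at C7, the atom that changes partners? Two ring carbons, the neighbours that tie it into its phenyl ring. At N2, the receiving atom, you find the fluorinated ring, whose fluorine stands on the carbon next to the one bonded to N2. Electronic energies in the gas phase are used throughout; only the level of the energy changes: the geometries are those of B3LYP-D3(BJ)/def2-SVP; reaction energies are differences between the reactant and the product, each at its lowest located minimum. The reaction energy of this step is -11.8 kcal/mol at B3LYP/def2-SVP, -15.1 kcal/mol at B3LYP-D3(BJ)/def2-SVP: a shift of -3.3 kcal/mol. For this class (151 counted steps), the median shift is -2.4 kcal/mol, with eight of ten between -3.4 kcal/mol and -1.7 kcal/mol; among those counted, this step lies inside that span. For a further step of this class, the reaction energy at B3LYP-D3(BJ)/def2-SVP is estimated as the one at B3LYP/def2-SVP less 2.4 kcal/mol, usually to within 1.0 kcal/mol (how far the span above reaches from its median); such a margin covers the move from one level to the other and says nothing of the error left at the second. On this step: -11.8 kcal/mol less 2.4 kcal/mol gives -14.2 kcal/mol; at B3LYP-D3(BJ)/def2-SVP the calculation gives -15.1 kcal/mol; the difference, 0.9 kcal/mol, is inside the margin.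

How often such an estimate holds was counted on some computed cases of the class; for further cases it may hold less often.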